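`Cl[c:2]1o[cH:5][cH:1][cH:7]1.O=C(C(F)(F)F)[CH:3]=[CH2:8]`

Let us start with the bonds. C2-C8 forms and C5-C3 forms; these are the two new links between the chlorofuran `Cl[c:2]1o[cH:5][cH:1][cH:7]1` and the enone `O=C(C(F)(F)F)[CH:3]=[CH2:8]`. In the drawn product `O=C(C(F)(F)F)[C@H:3]1[C@@H:5]2O[C@@:2](Cl)([CH:7]=[CH:1]2)[CH2:8]1`, C2-C7 drops to a single bond, C1-C5 drops to a single bond, C8-C3 drops to a single bond, and C7-C1 rises to a double bond. At the saddle point the reacting atoms close a ring of six atoms, in the endo arrangement, with the enone's carbonyl group s-cis to the reacting C8-C3 double bond. C2 carries the chlorine, and C3 carries the trifluoroacetyl group.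

Now, what do we mean when we say "the barrier" for this one saddle point? How high is it, and how does the number move when we change the kind of energy, or the level? We need a convention before any number goes on the board: energies are given in electronic energy at ωB97M-V/def2-TZVP//B3LYP-D3(BJ)/def2-SVP in the gas phase, unless something else is named, and a barrier is counted from the separated molecules.

On that footing the calculation finds a barrier in electronic energy above the separated molecules at ωB97M-V/def2-TZVP//B3LYP-D3(BJ)/def2-SVP in the gas phase that comes to 13.0 kcal/mol. Next we walk through the kinds of energy. With the vibrational ground state included we have a barrier in electronic energy with zero-point energy above the separated molecules at ωB97M-V/def2-TZVP//B3LYP-D3(BJ)/def2-SVP in the gas phase that comes to 14.3 kcal/mol. The thermal step comes next, and going from electronic energy to enthalpy at B3LYP-D3(BJ)/def2-SVP in the gas phase moves the barrier, counted from the separated molecules, by 0.6 kcal/mol, which counts as about the same. Then the free energy, where the computed value is a barrier in free energy (harmonic, 1 atm) above the separated molecules at ωB97M-V/def2-TZVP//B3LYP-D3(BJ)/def2-SVP in the gas phase that comes to 28.0 kcal/mol.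

What about the soft vibrations? In the treatment after Grimme, the entropy of each vibration is blended between that of a harmonic oscillator and that of a free rotor, leaning toward the rotor as the vibration gets softer, while zero-point energy and enthalpy stay harmonic. Treated that way, we write down a barrier in free energy (low modes after Grimme, 1 atm) above the separated molecules at ωB97M-V/def2-TZVP//B3LYP-D3(BJ)/def2-SVP in the gas phase that comes to 28.6 kcal/mol.

Now we keep the geometries and swap the level. Side by side, the barrier in electronic energy above the separated molecules in the gas phase, always with the saddle point and the minima on both sides as optimised at B3LYP-D3(BJ)/def2-SVP, comes to 7.7 kcal/mol at B3LYP-D3(BJ)/def2-SVP, 9.9 kcal/mol at M06-2X/6-311+G(d,p), 13.0 kcal/mol at M06-2X/def2-TZVP and 13.0 kcal/mol at ωB97M-V/def2-TZVP. Against the geometry's own level, in electronic energy in the gas phase, the change from B3LYP-D3(BJ)/def2-SVP to M06-2X/6-311+G(d,p)//B3LYP-D3(BJ)/def2-SVP raises the barrier, counted from the separated molecules, by 2.2 kcal/mol. Likewise, in electronic energy in the gas phase, the change from B3LYP-D3(BJ)/def2-SVP to M06-2X/def2-TZVP//B3LYP-D3(BJ)/def2-SVP raises the barrier, counted from the separated molecules, by 5.3 kcal/mol.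

One item remains, the standard state, and with the harmonic free energy there we obtain a barrier in free energy (harmonic, 1 M) above the separated molecules at ωB97M-V/def2-TZVP//B3LYP-D3(BJ)/def2-SVP in the gas phase that comes to 26.1 kcal/mol.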